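`C[CH:5](C)[CH2:9][C:7](=O)C=O`

Four atoms make up the ring in which the bonds change at the saddle point: C5, H5, C7 and C9. In the starting molecule `C[CH:5](C)[CH2:9][C:7](=O)C=O` the carbon C5 bears two methyl groups, the hydrogen H5 and the methylene carbon C9. C9 in turn is joined to the ketone carbon C7, which carries the aldehyde group.

What must happen for `[CH2:9]=[C:5](C)C` and `O=C[CH:7]=O` to come out of this chain? C9-C7 breaks, which cuts the chain into two fragments. C5-H5 breaks as well, and C7-H5 forms, so the hydrogen passes from the branched carbon to the former ketone carbon and makes it a second aldehyde carbon. C5-C9 rises to a double bond, which gives the alkene. The whole step reads `C[CH:5](C)[CH2:9][C:7](=O)C=O>>C[C:5](C)=[CH2:9].O=C[CH:7]=O`.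

On which geometries do the energies stand? The saddle point and the minima on both sides of it were optimised at B3LYP-D3(BJ)/def2-SVP in the gas phase, and every other level named below is a single point on those structures. As a convention, unless something else is named, an energy here is an electronic energy at B3LYP-D3(BJ)/def2-SVP in the gas phase, and a barrier is counted from the minimum at the reactant end of the path.

How does the barrier of this hydrogen shift respond when the level is changed? The question has two parts: what the dispersion term does within the geometry's own level, and what going to the other level does.

On the dispersion term the calculation finds that at B3LYP-D3(BJ)/def2-SVP, in electronic energy, the D3(BJ) dispersion term moves the barrier, counted from the minimum at the reactant end of the path, by 0.9 kcal/mol, which counts as about the same.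

And the change to the other level? Here the calculation finds that set against B3LYP-D3(BJ)/def2-SVP, ωB97M-V/def2-TZVP//B3LYP-D3(BJ)/def2-SVP raises the barrier, counted from the minimum at the reactant end of the path, by 3.2 kcal/mol, both in electronic energy in the gas phase.

How high, then, is the climb to the four-membered ring at each of the three levels? The calculation gives the answer side by side: on the geometries optimised at B3LYP-D3(BJ)/def2-SVP, the saddle point's and those of the minima on both sides, the barrier in electronic energy above the minimum at the reactant end of the path in the gas phase comes to 64.2 kcal/mol at B3LYP-D3(BJ)/def2-SVP, 65.0 kcal/mol at B3LYP/def2-SVP and 67.3 kcal/mol at ωB97M-V/def2-TZVP.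

What does the cleavage cost between the two ends of the path? At the geometry's own level the calculation gives a 25.4 kcal/mol reaction energy in electronic energy between the minima at the two ends of the path at B3LYP-D3(BJ)/def2-SVP in the gas phase. Leaving out the dispersion term gives a 25.6 kcal/mol reaction energy in electronic energy between the minima at the two ends of the path at B3LYP/def2-SVP//B3LYP-D3(BJ)/def2-SVP in the gas phase. For the remaining level the calculation gives a 26.1 kcal/mol reaction energy in electronic energy between the minima at the two ends of the path at ωB97M-V/def2-TZVP//B3LYP-D3(BJ)/def2-SVP in the gas phase.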